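Take the reaction as drawn, and begin with the groups on and next to the reacting atoms: `CC(C)(c1cccc(F)c1)[CH:4]=[O+:2][BH3-:9]>>CC(C)(c1cccc(F)c1)[CH2:4][O:2][BH2:9]`. What do you find at C4? It carries one hydrogen and a double bond to O2, and its third neighbour is a carbon with two methyl groups and a fluorophenyl ring, the fluorine standing meta to the ring's point of attachment. And at O2? This atom bears a formal positive charge and is joined to both C4 and B9. What sits on B9? You see a formal negative charge and three hydrogens, and one of those hydrogens is named H9.

The step drawn here, read from left to right, is a hydride shift from boron to carbon in the Lewis adduct of a borane and a carbonyl compound.

So what has to change between the two sides of the arrow? Follow H9. The B9-H9 bond breaks and the H9-C4 bond forms, and these are the two bonds that the drawing marks as lost and made in this step. The C4-O2 bond drops to a single bond. Notice where the two ends of the move stand: B9 and C4 are both bonded to O2, and each of them is still bonded to O2 on the right-hand side. H9 therefore travels between two atoms that share a neighbour.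

What does the product look like? C4 now holds two hydrogens, its own and the former H9, and it keeps the carbon with the two methyl groups and the fluorophenyl ring. O2 has single bonds to C4 and to B9, and it carries no formal charge. B9 keeps two hydrogens and has lost its formal charge as well, so the right-hand side is a neutral molecule, just as the left-hand side is neutral overall with its two opposite formal charges. Which atoms take no part in the drawn change? The methyl groups, the ring and the fluorine have the same bonds on both sides.

How far a bond has come means the share that it has made of its change in Wiberg bond order between the path's two ends; energies are electronic, at B3LYP-D3(BJ)/def2-SVP, in the gas phase, counted from the minimum at the reactant end of the path. This step's barrier is 15.1 kcal/mol and its reaction energy -36.2 kcal/mol. The saddle point in numbers: H9-C4 2.08 Å (bond order 0.06) and B9-H9 1.24 Å (bond order 0.87). There the two forming and breaking bonds have come 7% of their way on the mean; in its class, 238 steps computed alike, the median is 9% and eight of ten lie between 5% and 13%: this step lies inside that span. Up to a reaction energy of -37.7 kcal/mol, their median, these steps make up the more downhill half, with saddle points at a median of 11%; the other half at 8%: 3 points apart, the more downhill half the further along, but step by step the tie is weak (a correlation of -0.25 between reaction energy and progress; short of -0.50): in this class the two halves do not part clearly; this step is of the less downhill half. From class to class: of the 167 classes computed alike, the third whose median reaction energies are the most downhill (-107.9 kcal/mol to -35.0 kcal/mol) has its classes' saddle points at a median of 26%, the middle third 39%, the third at the uphill end (-7.8 kcal/mol to +38.4 kcal/mol) 51%; this step's class, at -37.7 kcal/mol, is of the first third; for related steps textbooks know this direction, the more downhill the earlier the saddle point, as the Hammond postulate; inside this step's own class, as said, the halves do not show it. Eight of ten or more of the steps of this step's class keep within 4 points of its median; allow for as much on a next step of the class.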